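The five-membered ring of `CO[c:1]1[cH:9][cH:6]o[cH:4]1` holds one oxygen, and the two carbons beside that oxygen, C4 and C6, each carry a hydrogen. The methoxy group stands on C1, which is bonded to C4, and C9 lies between C1 and C6. The other molecule, `C/[N:5]=[CH:7]/c1cccnc1`, has a methyl group on N5 and a pyridine ring on C7, and these two atoms share a double bond. The two molecules end up as `CO[C:1]1=[CH:9][C@H:6]2O[C@@H:4]1[N:5](C)[C@H:7]2c1cccnc1`.

As drawn, from left to right, this step is a hetero-Diels-Alder reaction of a diene with a heterodienophile.

Which bonds change? Setting the two sides against each other, C6-C7 forms and C4-N5 forms, so the carbon bearing the pyridine ring becomes attached to C6, and the nitrogen bearing the methyl group becomes attached to C4. C7-N5 drops to a single bond. C1-C4 and C6-C9 each drop to a single bond, and C9-C1 rises to a double bond. The methoxy group stays on C1.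

What is the shape of the saddle point? There, the reacting atoms C4, C1, C9, C6, C7 and N5 form a ring of six atoms, and the transition state is endo. This saddle point and the minima on both sides were optimised at B3LYP-D3(BJ)/def2-SVP; every other level here is a single point on those geometries.

How high is the barrier at the level of the geometry? Unless something else is named, an energy here is an electronic energy at B3LYP-D3(BJ)/def2-SVP in the gas phase and a barrier is counted from the separated molecules. The calculation puts this step at a barrier of 22.2 kcal/mol above the separated molecules, in electronic energy at B3LYP-D3(BJ)/def2-SVP in the gas phase.

What do the other levels give for this saddle point? One single point yields a barrier of 34.4 kcal/mol above the separated molecules, in electronic energy at B3LYP/6-31G(d)//B3LYP-D3(BJ)/def2-SVP in the gas phase. The other single point comes to a barrier of 22.8 kcal/mol above the separated molecules, in electronic energy at PBE0-D3(BJ)/def2-TZVP//B3LYP-D3(BJ)/def2-SVP in the gas phase.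

And what of the two ends of the path? The level of the geometry has a reaction energy that comes to -3.8 kcal/mol between the separate, relaxed molecules of the two sides, in electronic energy at B3LYP-D3(BJ)/def2-SVP in the gas phase. The first single point delivers a reaction energy that comes to 5.8 kcal/mol between the separate, relaxed molecules of the two sides, in electronic energy at B3LYP/6-31G(d)//B3LYP-D3(BJ)/def2-SVP in the gas phase. The second delivers a reaction energy that comes to -8.9 kcal/mol between the separate, relaxed molecules of the two sides, in electronic energy at PBE0-D3(BJ)/def2-TZVP//B3LYP-D3(BJ)/def2-SVP in the gas phase.

How far does each barrier lie from the value at the level of the geometry? For the first single point, going from B3LYP-D3(BJ)/def2-SVP to B3LYP/6-31G(d)//B3LYP-D3(BJ)/def2-SVP, in electronic energy in the gas phase, raises the barrier, counted from the separated molecules, by 12.2 kcal/mol. For the second, going from B3LYP-D3(BJ)/def2-SVP to PBE0-D3(BJ)/def2-TZVP//B3LYP-D3(BJ)/def2-SVP, in electronic energy in the gas phase, moves the barrier, counted from the separated molecules, by 0.6 kcal/mol: the two values count as about the same.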